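`CC(C)/[CH:9]=[S+:1]/[O-:8].c1coc([C:5]#[CH:2])n1>>CC(C)[C@@H:9]1[S:1][O:8][CH:2]=[C:5]1c1ncco1`

`Clc1ccc(/[CH:9]=[S+:1]/[O-:8])cc1.c1coc([C:5]#[CH:2])n1>>Clc1ccc([C@@H:9]2[S:1][O:8][CH:2]=[C:5]2c2ncco2)cc1`

Read from left to right, both reactions drawn here are of one class: each is a 1,3-dipolar cycloaddition of a sulfine (a thiocarbonyl oxide) to an alkyne.

The alkyne partner is the same in the isopropyl member and the 4-chlorophenyl member: a terminal alkyne whose inner carbon, C5, is attached to an oxazole ring at the ring carbon between the ring oxygen and the ring nitrogen, and whose outer carbon, C2, carries one hydrogen. The reacting core of the other partner is also the same: a sulfine, with carbon C9 doubly bonded to sulfur S1, and S1 singly bonded to oxygen O8. As drawn, S1 holds a formal positive charge and O8 a formal negative charge. C9 carries one hydrogen and one further group. Two new bonds form in the same step in both members: C9-C5 joins the sulfine carbon to the inner alkyne carbon, and O8-C2 joins the sulfine oxygen to the outer alkyne carbon. C9-S1 drops to a single bond. C5-C2 drops from a triple bond to a double bond. The one change between the members is the group on C9, an atom at which a new bond forms. In the isopropyl member it is an isopropyl group, attached through its central carbon. In the 4-chlorophenyl member it is a benzene ring attached directly to C9, with chlorine para to that attachment. Each product is a neutral five-membered ring of C9, S1, O8, C2 and C5, with a double bond between C2 and C5 and the oxazole ring on C5. C9 carries the changed group, one hydrogen, S1 and C5.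

The numbers compared are electronic energies in the gas phase; two barriers that lie 1.0 kcal/mol or less apart count as too close to call; the two barriers have the same kind of zero: the separated molecules; one set of geometries, from B3LYP-D3(BJ)/def2-SVP, serves both levels.

The isopropyl member comes to a barrier of 6.7 kcal/mol at B3LYP-D3(BJ)/def2-SVP, the 4-chlorophenyl member to one of 5.4 kcal/mol, a gap of 1.3 kcal/mol with the 4-chlorophenyl member as the lower.

At B3LYP-D3(BJ)/def2-TZVP, the isopropyl member has a barrier of 16.0 kcal/mol and the 4-chlorophenyl member one of 13.9 kcal/mol: the two lie 2.1 kcal/mol apart, and the 4-chlorophenyl member has the lower barrier.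

With the change of level the isopropyl member's barrier moves by +9.3 kcal/mol and the 4-chlorophenyl member's by +8.5 kcal/mol; taken as the 4-chlorophenyl member's barrier less the isopropyl member's, the gap is -1.3 kcal/mol at B3LYP-D3(BJ)/def2-SVP and -2.1 kcal/mol at B3LYP-D3(BJ)/def2-TZVP, a move of 0.8 kcal/mol.

Taking the counted pairs of the class together, 613 pairs of 496 reactions, a barrier's move has a median size of 8.1 kcal/mol, a gap's move one of 0.6 kcal/mol, and eight of ten gaps move by no more than 1.0 kcal/mol; taken over the 310 pairs whose gap is called at B3LYP-D3(BJ)/def2-SVP: the same order at B3LYP-D3(BJ)/def2-TZVP in 244, the other order in none, too close to call in 66; this pair is among those counted.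

For a further pair of this class, the estimate of the gap at B3LYP-D3(BJ)/def2-TZVP is the gap at B3LYP-D3(BJ)/def2-SVP, to within 1.0 kcal/mol in eight cases of ten; against a gap's 0.6 kcal/mol, a barrier's own median move is 8.1 kcal/mol: twice as much or more; what is counted is what the change of level does to a pair's gap, not the error of either level.

Worked on this pair: a move of 0.8 kcal/mol, within the allowance of 1.0 kcal/mol; and the order stands: the lower barrier is the 4-chlorophenyl member's at B3LYP-D3(BJ)/def2-SVP and at B3LYP-D3(BJ)/def2-TZVP.

How often such an estimate holds was counted on some computed cases of the class; for further cases it may hold less often.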